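I begin with what is drawn. The dihydroxymethyl member is `O=[CH:4][C:1](=O)[NH:6]C(O)O`, and the 1-hydroxyethyl member is `CC(O)[NH:6][C:1](=O)[CH:4]=O`. In both, N6 carries H6 and is bonded to the amide carbon C1. C1 is bonded to the aldehyde carbon C4. The products are an isocyanate and `[CH2:4]=O`. I list the bonds. C4-H6 forms. N6-H6 breaks. C1-C4 breaks. N6-C1 rises to a double bond. The four reacting atoms N6, H6, C4 and C1 make a ring of four at the transition state.

Now the one change. It sits in the group on N6, an atom that gives up H6. The carbon attached to N6 bears a hydroxyl group in both members. Its other substituent is a second hydroxyl group in one member and a methyl group in the other. That carbon is next to a reacting atom and is not one itself.

What would one expect from the structures alone? The forecaster reasoned that a second hydroxyl group would make the substituent on nitrogen pull electrons harder. It thought this should loosen the bond from nitrogen to its hydrogen and should make that hydrogen hand over more readily. The forecaster argued that the nitrogen lone pair would be less tied up with the substituent, so the new double bond to carbon should build more easily, but that premise is mistaken: a substituent that pulls electrons harder would, if anything, tie the lone pair up more. It expected contacts of the extra hydroxyl group to cancel between reactant and saddle point. The forecaster concluded that the dihydroxymethyl member would have the lower barrier, and that the gap should be slight.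

I need energies now, and I fix the convention: energies are given in electronic energy at B3LYP-D3/TZVP in the gas phase, unless something else is named, and a barrier is counted from the reactant as the data set optimised it on its own. The energies are the RGD1 data set's own, at B3LYP-D3/TZVP; the set assigned each saddle point to its reaction with a trained classifier and reports no path followed from any of them at a DFT level; bond orders and charges are ours, at B3LYP-D3(BJ)/def2-SVP on the data set's geometries. On which member it is: the blind forecast that the dihydroxymethyl member would have the lower barrier does not hold: the barrier in electronic energy at B3LYP-D3/TZVP in the gas phase (above the reactant as the data set optimised it on its own) for the 1-hydroxyethyl member, 85.8 kcal/mol, is lower than that for the dihydroxymethyl member, 91.0 kcal/mol. Turning to the size of the gap, the blind forecast of 2.0 kcal/mol for the gap by which the dihydroxymethyl member would lie below the other, both barriers taken in electronic energy at B3LYP-D3/TZVP in the gas phase (above the reactant as the data set optimised it on its own), came out 7.2 kcal/mol too large. Stated from one member to the other, the barrier in electronic energy at B3LYP-D3/TZVP in the gas phase (above the reactant as the data set optimised it on its own) of the 1-hydroxyethyl member lies 5.2 kcal/mol below that of the dihydroxymethyl member.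

Next I look at each saddle point. One definition comes in here: by bond order is meant the Wiberg bond order in the IAO basis, at B3LYP-D3(BJ)/def2-SVP on the data set's geometries. The varied group stands on N6. I ask about N6-H6 and its counterpart C4-H6, and the calculation finds that at the transition state of the 1-hydroxyethyl member, N6-H6 is further along than C4-H6. I go on to the carbon-carbon bond in that member: C1-C4 is further along than C4-H6 at the transition state of the 1-hydroxyethyl member. For the other member, at the transition state of the dihydroxymethyl member, C4-H6 is less advanced than C1-C4. As to where each saddle point lies, the transition state is central in both members. Setting the two pictures side by side, the two members are about the same in the C4-H6 distance, the N6-H6 distance, the C1-C4 distance, the mean share of their change in bond order that the three forming and breaking bonds have made and the synchronicity, all at the transition state. What remains is the product side, where the reaction energy in electronic energy at B3LYP-D3/TZVP in the gas phase (between the molecules of the two sides, each as the data set optimised it on its own) for the dihydroxymethyl member, 23.2 kcal/mol, is higher than that for the 1-hydroxyethyl member, 20.4 kcal/mol.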